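`C/[N+:3]([CH2-:8])=[CH:2]\C#N.Br[C:6]#[CH:1]`

A cyano group sits on C2 and a bromine sits on C6 in the reaction as drawn: `C/[N+:3]([CH2-:8])=[CH:2]\C#N.Br[C:6]#[CH:1]>>C[N:3]1[CH2:8][C:6](Br)=[CH:1][C@@H:2]1C#N`. Take the left partner, `C/[N+:3]([CH2-:8])=[CH:2]\C#N`. N3 carries a methyl group and a formal plus charge, and it stands between two carbons. One is C8, a bare methylene end with a formal minus charge. The other is C2, which holds one hydrogen and the cyano group and is joined to N3 by a double bond as drawn. That makes an azomethine ylide, a three-atom unit with C8 and C2 as its ends.

The other partner, `[CH:1]#[C:6]Br`, is bromoacetylene: a carbon-carbon triple bond with a bromine on one end and a hydrogen on the other. C6 is the carbon that bears the bromine, and C1 is the carbon that bears the hydrogen.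

Now look at how the ends of one partner meet the ends of the other. The product, `C[N:3]1[CH2:8][C:6](Br)=[CH:1][C@@H:2]1C#N`, holds a five-membered ring with one nitrogen in it. Walking round that ring gives N3, C8, C6, C1, C2 and back to N3. Two bonds form to close it: C2-C1 joins the cyano-bearing carbon to the hydrogen-bearing alkyne carbon, and C8-C6 joins the methylene end to the bromine-bearing alkyne carbon. The bromine therefore stands on the ring double bond, next to the methylene group. C1-C6, a triple bond in the alkyne, is a double bond in the ring. N3 keeps its methyl group and is neutral in the product, with three single bonds. C2 keeps its cyano group and its hydrogen and is now a stereocentre, drawn with one defined configuration.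

What I want from the calculation is the height of the barrier for making C2-C1 and C8-C6. Each number in a solvent rests on single points at the gas-phase geometries, in electronic energy at B3LYP-D3(BJ)/def2-SVP, and is set against the gas phase; the barrier is counted from the complex of the two partners; up to 0.5 kcal/mol counts as about the same. For the step as drawn, the calculation finds a barrier of 5.2 kcal/mol in the gas phase. For acetonitrile, the conductor-like model raises the barrier by 0.3 kcal/mol; SMD lowers it by 0.4 kcal/mol: both count as about the same as in the gas phase. For toluene, the conductor-like model raises the barrier by 0.1 kcal/mol; SMD lowers it by 0.4 kcal/mol: both count as about the same as in the gas phase. In the conductor-like model the barrier comes out about the same in acetonitrile and in toluene: 0.2 kcal/mol apart. The charges are IAO charges. The labelled atoms are N3 and the ylide end carbons C2 and C8 in one partner and the alkyne carbons C1 and C6 in the other; C2-C1 and C8-C6 form at them, and C1-C6 drops to a double bond. At the transition state the labelled atoms bear about as much charge, signs aside, as at the reactant end of the path. Take 100 steps computed alike whose labelled atoms bear about as much charge, signs aside, at the transition state: acetonitrile in the conductor-like model lowers the barrier in 54 of them, leaves it about the same in 33 and raises it in 13; this step is among the 33 with about the same barrier; in SMD acetonitrile leaves this step's barrier about the same.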